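`C[C:3]#[N+:9][CH-:4][C:8](C#N)=[C:2](C)[CH3:6]>>C/[CH:3]=[N:9]/[CH:4]=[C:8](/C#N)[C:2](C)=[CH2:6]`

`C[C:3]#[N+:9][CH-:4][C:8](Oc1ccccc1)=[C:2](C)[CH3:6]>>C/[CH:3]=[N:9]/[CH:4]=[C:8](/Oc1ccccc1)[C:2](C)=[CH2:6]`

The two reactions drawn here belong to one class: read from left to right, each is a [1,6] shift of hydrogen from a methyl group, cis to the dipole on the far carbon of the vinyl group, to the nitrile carbon of a C-vinyl nitrile ylide, giving a 2-azatriene.

The single change between the two structures is the group on C8: the cyano member carries a cyano group there, the phenoxy member a phenoxy group, tied to C8 through its oxygen. Everything else in the two starting molecules is drawn alike. The reacting part of each is an open chain. C3 bears a methyl group and is triple-bonded to the positively charged N9; N9 is joined to C4, a CH carbon with a negative charge; C4 is joined to C8; C8 is double-bonded to C2; and C2 bears two methyl groups, one of which is C6, the carbon that holds H6. In both members one bond forms and one breaks: H6-C3 forms and H6-C6 breaks. The group on C8 sits on neither of these carbons: C8 lies two bonds from C6, by way of C2, and three bonds from C3, by way of C4 and N9. The drawing changes along the chain as well: C2-C8 drops to a single bond, C8-C4 rises to a double bond, and C6-C2 rises to a double bond, leaving a methylene end at C6. The carbon-nitrogen triple bond of the starting molecule is drawn as a double bond in each product, and the two formal charges are gone. Each product is a neutral chain that keeps its cyano or phenoxy group on C8, and C3 now bears the former H6 beside its methyl group.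

Two barriers that lie 1.0 kcal/mol or less apart count as too close to call; the two barriers have the same kind of zero: the reactant at its lowest located minimum; all barriers here are electronic energies in the gas phase; the geometries come from B3LYP-D3(BJ)/def2-SVP for both levels.

At B3LYP-D3(BJ)/def2-SVP one finds a barrier of 12.1 kcal/mol for the cyano member and of 13.4 kcal/mol for the phenoxy member: the two lie 1.3 kcal/mol apart, and the cyano member has the lower barrier.

For the cyano member the barrier at B3LYP-D3(BJ)/def2-TZVP is 13.2 kcal/mol, for the phenoxy member it is 14.6 kcal/mol: the two lie 1.4 kcal/mol apart, and the cyano member has the lower barrier.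

The barriers move by +1.1 kcal/mol for the cyano member and by +1.2 kcal/mol for the phenoxy member between B3LYP-D3(BJ)/def2-SVP and B3LYP-D3(BJ)/def2-TZVP; with its sign, as the phenoxy member's barrier less the cyano member's, the gap reads +1.3 kcal/mol and then +1.4 kcal/mol: a move of 0.1 kcal/mol.

Across 162 counted pairs of 148 reactions in this class, a barrier's move has a median size of 1.3 kcal/mol, a gap's move one of 0.3 kcal/mol, and eight of ten gaps move by no more than 0.6 kcal/mol; of the 55 pairs with a called gap at B3LYP-D3(BJ)/def2-SVP the order is the same at B3LYP-D3(BJ)/def2-TZVP for 46, the other way round for none and too close to call for 9; this pair is one of those counted.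

When a further pair of the class is taken up, the gap at B3LYP-D3(BJ)/def2-SVP stands for the gap at B3LYP-D3(BJ)/def2-TZVP, give or take 0.6 kcal/mol in eight cases of ten; against a gap's 0.3 kcal/mol, a barrier's own median move is 1.3 kcal/mol: twice as much or more; these numbers are on the change of level alone, not on how true either level is.

The gap of this pair moves by 0.1 kcal/mol, which lies within the 0.6 kcal/mol that covers eight cases of ten; and the order stands: the lower barrier is the cyano member's at B3LYP-D3(BJ)/def2-SVP and at B3LYP-D3(BJ)/def2-TZVP.

How often such an estimate holds was counted on some computed cases of the class; for further cases it may hold less often.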